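Exam question: in the step `C[C:8](=[S:3])[O:7][c:1]1cccc(-c2ccccc2F)c1>>C[C:8]([S:3][c:1]1cccc(-c2ccccc2F)c1)=[O:7]`, which bonds have to be made and broken, and what does the calculation say of this step and of a further step of its class? The step drawn here, read from left to right, is a 1,3 shift of an aryl group from oxygen to sulfur in O-aryl thiono compounds. The bond to make is C1-S3, between a ring carbon and sulfur; the bond to break is C1-O7, between that same ring carbon and oxygen. At C8, O7-C8 rises to a double bond and C8-S3 drops to a single bond. The reactant `C[C:8](=[S:3])[O:7][c:1]1cccc(-c2ccccc2F)c1` is a thiono ester: C8 carries a methyl group, a double bond to S3 and a single bond to O7, and O7 is joined to C1 of a benzene ring. The product `C[C:8](=[O:7])[S:3][c:1]1cccc(-c2ccccc2F)c1` is a thioester: C8 carries the methyl group, a double bond to O7 and a single bond to S3, and S3 is joined to C1. S3 is a terminal atom in the reactant, and O7 is the terminal atom in the product. The ring that holds C1 has one further substituent, meta to C1: a second benzene ring, with a fluorine atom ortho to the bond between the two rings. C1 has two ring neighbours, each carrying a hydrogen atom as drawn. One of them stands between C1 and the carbon that holds the fluorophenyl group. Reaction energies are differences between the reactant and the product, each at its lowest located minimum; one set of geometries, optimised at B3LYP-D3(BJ)/def2-SVP, serves both levels; electronic energies in the gas phase are used throughout. The reaction energy of this step is -11.3 kcal/mol at B3LYP-D3(BJ)/def2-SVP, -13.7 kcal/mol at B3LYP-D3(BJ)/def2-TZVP: a shift of -2.4 kcal/mol. Among the 253 steps counted for this class, shifts run from -2.9 kcal/mol to -2.2 kcal/mol in eight cases of ten, with a median of -2.4 kcal/mol; this step, one of those counted, lies inside that span. On a further step of the class, the estimate of the reaction energy at B3LYP-D3(BJ)/def2-TZVP is the value at B3LYP-D3(BJ)/def2-SVP less 2.4 kcal/mol, allowing 0.5 kcal/mol (how far that span reaches from its median); it is the shift's spread that the margin measures: how near either level comes to the true value is another matter. On this step -11.3 kcal/mol less 2.4 kcal/mol gives -13.7 kcal/mol, which is the value computed at B3LYP-D3(BJ)/def2-TZVP to the tenth; the rule aside, 2.4 kcal/mol separates the value at B3LYP-D3(BJ)/def2-SVP from the value at B3LYP-D3(BJ)/def2-TZVP.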